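The ring in which the bonds change is the one drawn in the reactant of the reaction `O=[S@:5]1[CH2:8][C:7](c2ccc(F)cc2)=[CH:4][CH2:2][O:3]1>>O=[S:5]=[O:3].Fc1ccc([C:7](=[CH2:8])[CH:4]=[CH2:2])cc1`. As drawn, from left to right, this step is a retro-hetero-Diels-Alder loss of sulfur dioxide from a sultine to a diene. Going round that ring from sulfur, the reactant `O=[S@:5]1[CH2:8][C:7](c2ccc(F)cc2)=[CH:4][CH2:2][O:3]1` has six atoms: S5, C8, C7, C4, C2 and O3, and O3 is bonded back to S5. S5 is a stereocentre as drawn; it carries a doubly bonded oxygen outside the ring, and within the ring it has one single bond to carbon, to C8, and one single bond to oxygen, to O3. C8 is a methylene group standing between S5 and C7. C7 is an alkene carbon, doubly bonded to C4, and it bears the para-fluorophenyl group, the one substituent on the ring's carbon atoms. C4 is the other alkene carbon and carries one hydrogen. C2 is a second methylene group, placed between C4 and O3. The ring's carbon atoms form an unbroken chain of four, C8, C7, C4 and C2, and S5 and O3 close the ring between the two ends of that chain.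

Two bonds break in this step, C8-S5 and C2-O3, one at each end of the chain, and no new bond forms between atoms that were apart. The sulfur keeps O3 and its outer oxygen and departs as `O=[S:5]=[O:3]`, in which O3-S5 rises to a double bond. The four carbon atoms stay linked and make up the diene `[CH2:2]=[CH:4][C:7](=[CH2:8])c1ccc(F)cc1`. In the diene C8-C7 rises to a double bond, C4-C2 rises to a double bond, and C7-C4 drops to a single bond. The para-fluorophenyl group stays on C7, an inner carbon of the diene next to the methylene end C8; C4 keeps its hydrogen, and C2 is the other methylene end. Neither C8 nor C2 carries a substituent beyond its hydrogens. At the transition state the reacting atoms form a ring of six atoms, exo in shape.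

How far a bond has come means the share that it has made of its change in Wiberg bond order between the path's two ends; energies are electronic, at B3LYP-D3(BJ)/def2-SVP, in the gas phase, counted from the minimum at the reactant end of the path. 18.0 kcal/mol is the barrier, +6.5 kcal/mol the reaction energy. The saddle point has C8-S5 at 2.25 Å (bond order 0.44) and C2-O3 at 2.01 Å (bond order 0.37). At the saddle point the two breaking bonds have come 54% of their way on the mean; its class, 85 steps computed alike, has a median of 55%, with eight of ten from 52% to 57%: this step lies inside that span. Halved at the median of their reaction energies, +7.3 kcal/mol, these steps show a median of 54% at the saddle points of the less uphill half and of 57% in the other half: in this class the bonds have come less far at the saddle points of the less uphill steps; this step is of the less uphill half. Taken class by class, 154 classes computed alike: the classes' saddle points lie at a median of 26% in the third with the most downhill median reaction energies (-108.0 kcal/mol to -35.0 kcal/mol), 39% in the middle third, 51% in the third at the uphill end (-10.0 kcal/mol to +38.3 kcal/mol); this step's class, at +7.3 kcal/mol, belongs to the last third; for related steps textbooks know this direction, the more downhill the earlier the saddle point, as the Hammond postulate. A next step of this step's class has 3 points to allow for around the class's median: eight of ten or more of its steps keep within that; less far the less uphill that next step is.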